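Looking at `CC(=O)c1cccc([C:1]#[N+:4][S-:5])c1.Cl[C:6]#[CH:8]>>CC(=O)c1cccc(-[c:1]2[n:4][s:5][cH:8][c:6]2Cl)c1`, what has to happen at C1, C6, S5 and C8, and which bonds are made or broken?

The step drawn here, read from left to right, is a 1,3-dipolar cycloaddition of a nitrile sulfide to an alkyne.

Two bonds have to be made, C1-C6 and S5-C8, and neither is present on the left of the arrow. No bond is drawn as breaking. C1-N4 is a triple bond on the left and a bond of the new ring on the right, and the same goes for C6-C8. Each of these two keeps its pair of atoms joined and gives up its triple drawing.

The left side holds two molecules. The first is a benzene ring with an acetyl group and, meta to that group, the nitrile sulfide unit, a chain of three atoms running C1, N4, S5. C1 is the chain's carbon, bound to the benzene ring. N4 carries a formal positive charge and S5 a formal negative one. The second molecule is chloroacetylene, an alkyne of two carbons: C6 carries the chlorine and C8 the hydrogen.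

The right side holds one molecule, with no formal charge on any atom as drawn. Its new ring has five members: one nitrogen, one sulfur and three carbons. Read round it, the atoms run C1, N4, S5, C8, C6 and back to C1.

In this class two molecules become one; a reaction energy here is the product side's energy less the reactant side's, taken between the separate, relaxed molecules of the two sides; geometries, harmonic frequencies and energies are all computed at B3LYP-D3(BJ)/def2-SVP in the gas phase; each species counts as an ideal gas at 1 atm, 298.15 K. The correction of this step is +16.5 kcal/mol: its reaction energy is -84.9 kcal/mol in electronic energy and -68.4 kcal/mol in free energy. +14.0 kcal/mol is the entropy term by itself: two freely moving molecules have become one, which trades translation and rotation for vibration; beside the entropy term stands +2.5 kcal/mol of zero-point energy and thermal enthalpy. Over 22,021 computed steps of every class in which two molecules become one (up to 28 non-hydrogen atoms), the corrections centre on a median of +18.1 kcal/mol, with four in five between +16.1 kcal/mol and +19.7 kcal/mol; for a step whose class is not counted, that gives: electronic reaction energy plus 18.1 kcal/mol, margin 2.0 kcal/mol. That count is mostly of cycloadditions, though, and a whole class of any kind can lie outside its margin, often at about 15 kcal/mol. Among 396 counted steps of this class the median correction is +17.4 kcal/mol; +15.9 kcal/mol to +19.4 kcal/mol holds four in five; the step told here stands inside that range. On a further step of the class the estimate of the reaction energy in free energy is its electronic reaction energy plus 17.4 kcal/mol, give or take 2.0 kcal/mol, as far as that range reaches from the median; it is the correction's spread that the margin measures: how accurate the reaction energy is at this level is another matter. On this step, by the count of molecules alone, -84.9 kcal/mol plus 18.1 kcal/mol gives -66.8 kcal/mol, 1.6 kcal/mol from the computed -68.4 kcal/mol: inside the count's margin of 2.0 kcal/mol. With the class known, -84.9 kcal/mol plus 17.4 kcal/mol comes to -67.5 kcal/mol, which leaves 0.9 kcal/mol to the computed -68.4 kcal/mol, inside the class's margin of 2.0 kcal/mol; on this step the class's rule is the closer of the two.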